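`O=[C:5]1[O:7][CH2:3][C@H:2]1c1ccccn1`

Note to self: C2-C5 and C3-O7 are the two bonds that have to break in `O=[C:5]1[O:7][CH2:3][C@H:2]1c1ccccn1>>O=[C:5]=[O:7].c1ccc([CH:2]=[CH2:3])nc1`.

As drawn, from left to right, this step is a loss of carbon dioxide from a beta-lactone ([2+2] cycloreversion to an alkene).

The left side is a single molecule, `O=[C:5]1[O:7][CH2:3][C@H:2]1c1ccccn1`: a four-membered cyclic ester with a pyridine ring as its one substituent. C5 is the carbonyl carbon, bonded to its carbonyl oxygen, to the ring oxygen O7 and to C2. O7 is joined to C3, a methylene carbon, and C3 is joined to C2. C2 carries one hydrogen and the pyridine ring, attached through the ring carbon next to the pyridine nitrogen. The right side has two molecules: `O=[C:5]=[O:7]`, carbon dioxide, and `[CH2:3]=[CH:2]c1ccccn1`, a vinylpyridine with its vinyl group on that same ring carbon next to nitrogen. No pair of atoms that is apart on the left is joined on the right. C5 and O7 end up in carbon dioxide, where O7-C5 rises to a double bond. C2-C3 rises to a double bond in the vinyl group. C2 is a stereocentre on the left and the vinyl carbon bearing the pyridine ring on the right, and C3 is the terminal methylene.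

Electronic energies in the gas phase are used throughout; by reaction energy is meant the difference between the separate, relaxed molecules of the two sides; the geometries come from B3LYP-D3(BJ)/def2-SVP and stay the same at both levels. From B3LYP-D3(BJ)/def2-SVP to B3LYP-D3(BJ)/def2-TZVP this step's reaction energy goes from -13.0 kcal/mol to -18.0 kcal/mol: a shift of -5.0 kcal/mol. In this class, with 172 steps counted, the median shift is -6.0 kcal/mol, with eight of ten between -6.7 kcal/mol and -5.1 kcal/mol; this step, one of those counted, lies over that span. For a further step in this class, the reaction energy at B3LYP-D3(BJ)/def2-TZVP is estimated as the one at B3LYP-D3(BJ)/def2-SVP less 6.0 kcal/mol, give or take 0.9 kcal/mol (how far the span above reaches from its median); such a margin covers the move from one level to the other and says nothing of the error left at the second. Applied to this step, the rule turns -13.0 kcal/mol into -19.0 kcal/mol (less 6.0 kcal/mol); the value computed at B3LYP-D3(BJ)/def2-TZVP is -18.0 kcal/mol; the difference, 1.0 kcal/mol, is outside the margin.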